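Two bonds are at issue in `CC[C:9]1=[CH:4][CH:3]=[CH:7][C@@H:6]1[B:2](OC)OC>>CC[C@@:9]1([B:2](OC)OC)[CH:4]=[CH:3][CH:7]=[CH:6]1`: B2-C6 has to break and B2-C9 has to form. B2 carries two methoxy groups and starts on C6, the ring carbon with a hydrogen. C9, the neighbour of C6 in the five-membered ring, carries the ethyl group.

What happens to the ring? As drawn, C9-C4 drops to a single bond and C3-C7 drops to a single bond, while C6-C7 rises to a double bond and C4-C3 rises to a double bond. C9 then bears both the boron group and the ethyl group, and C6 keeps its hydrogen. The step drawn here, read from left to right, is a [1,5]-sigmatropic shift of a boryl group around a cyclopentadiene ring.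

Where do the structures come from? The saddle point and the minima on both sides were optimised at B3LYP-D3(BJ)/def2-SVP in the gas phase. Every other level is a single point on those structures. Two questions are open. What does each other level do to the barrier? How high is the barrier at each of them?

Barriers are counted from the reactant at its lowest located minimum; unless something else is named they are given in electronic energy, in the gas phase, at B3LYP-D3(BJ)/def2-SVP. What does another basis set do under the same functional? Going from B3LYP-D3(BJ)/def2-SVP to B3LYP-D3(BJ)/def2-TZVP//B3LYP-D3(BJ)/def2-SVP, in electronic energy in the gas phase, raises the barrier, counted from the reactant at its lowest located minimum, by 1.3 kcal/mol.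

Next stand two levels that share one functional, each with its own basis set. Going from B3LYP-D3(BJ)/def2-SVP to M06-2X/6-311+G(d,p)//B3LYP-D3(BJ)/def2-SVP, in electronic energy in the gas phase, moves the barrier, counted from the reactant at its lowest located minimum, by 1.0 kcal/mol, which counts as about the same, and going from B3LYP-D3(BJ)/def2-SVP to M06-2X/def2-TZVP//B3LYP-D3(BJ)/def2-SVP, in electronic energy in the gas phase, lowers the barrier, counted from the reactant at its lowest located minimum, by 1.4 kcal/mol.

Two levels remain, each with a functional of its own. Going from B3LYP-D3(BJ)/def2-SVP to ωB97M-V/def2-TZVP//B3LYP-D3(BJ)/def2-SVP, in electronic energy in the gas phase, moves the barrier, counted from the reactant at its lowest located minimum, by 0.2 kcal/mol, which counts as about the same, and going from B3LYP-D3(BJ)/def2-SVP to ωB97X-D/def2-SVP//B3LYP-D3(BJ)/def2-SVP, in electronic energy in the gas phase, moves the barrier, counted from the reactant at its lowest located minimum, by 0.4 kcal/mol, which counts as about the same.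

How high, then, is the barrier at each of these levels? Level after level on the same structures (the saddle point and the minima on both sides, from B3LYP-D3(BJ)/def2-SVP), the barrier in electronic energy above the reactant at its lowest located minimum in the gas phase reads 20.6 kcal/mol at B3LYP-D3(BJ)/def2-SVP, 21.9 kcal/mol at B3LYP-D3(BJ)/def2-TZVP, 19.6 kcal/mol at M06-2X/6-311+G(d,p), 19.2 kcal/mol at M06-2X/def2-TZVP, 20.4 kcal/mol at ωB97M-V/def2-TZVP and 20.2 kcal/mol at ωB97X-D/def2-SVP.

One question is left: where does the product lie against the reactant? The step comes with a reaction energy of 5.7 kcal/mol at B3LYP-D3(BJ)/def2-SVP in the gas phase, in electronic energy, between the reactant and the product, each at its lowest located minimum, and the first single point gives a reaction energy of 5.9 kcal/mol at B3LYP-D3(BJ)/def2-TZVP//B3LYP-D3(BJ)/def2-SVP in the gas phase, in electronic energy, between the reactant and the product, each at its lowest located minimum. The two levels that share one functional give a reaction energy of 4.8 kcal/mol at M06-2X/6-311+G(d,p)//B3LYP-D3(BJ)/def2-SVP in the gas phase, in electronic energy, between the reactant and the product, each at its lowest located minimum and a reaction energy of 5.2 kcal/mol at M06-2X/def2-TZVP//B3LYP-D3(BJ)/def2-SVP in the gas phase, in electronic energy, between the reactant and the product, each at its lowest located minimum. The two remaining levels give a reaction energy of 5.2 kcal/mol at ωB97M-V/def2-TZVP//B3LYP-D3(BJ)/def2-SVP in the gas phase, in electronic energy, between the reactant and the product, each at its lowest located minimum and a reaction energy of 5.8 kcal/mol at ωB97X-D/def2-SVP//B3LYP-D3(BJ)/def2-SVP in the gas phase, in electronic energy, between the reactant and the product, each at its lowest located minimum.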